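The path starts at its reactant end, where no bond has started to change, and the reaction as drawn is `C[Si](C)(C)OC/[CH:7]=[O+:4]/[BH3-:3]>>C[Si](C)(C)OC[CH2:7][O:4][BH2:3]`. The step drawn here, read from left to right, is a hydride shift from boron to carbon in the Lewis adduct of a borane and a carbonyl compound. The reactant, `[BH3-:3]/[O+:4]=[CH:7]/CO[Si](C)(C)C`, is a single molecule that holds both partners of the adduct. Its boron atom, B3, carries three hydrogens, H3 among them, and a single bond to O4. It has no carbon group of any kind. O4 has two neighbours, B3 and C7, and it is joined to C7 by a double bond. As drawn, O4 bears a formal positive charge and B3 a formal negative charge. C7 is the carbonyl carbon of an aldehyde: besides O4 it holds one hydrogen of its own and one carbon substituent, a methylene group. That methylene group carries an ether oxygen, and this oxygen carries a silicon atom with three methyl groups, so the substituent on C7 ends in a trimethylsilyl ether. The ether oxygen stands two bonds away from C7, and the silicon stands three bonds away. The drawn molecule contains no ring.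

The step moves H3 from B3 to C7. The B3-H3 bond breaks, and H3-C7 is the new bond; one bond forms and one breaks. C7-O4 drops to a single bond. B3-O4 is drawn as a single bond in both structures. The trimethylsilyl ether and the methylene group take no part in these changes and appear unaltered on both sides of the arrow.

The product is `[BH2:3][O:4][CH2:7]CO[Si](C)(C)C`, and it carries no formal charges as drawn. B3 keeps two hydrogens and its bond to O4, and O4 is now a singly bonded oxygen between B3 and C7. C7 has become a second methylene group, with the former H3 as one of its two hydrogens. A two-carbon chain therefore links O4 to the ether oxygen, and the silicon with its three methyl groups stands at the far end of that chain. This product also contains no ring.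

Counted from the minimum at the reactant end of the path, the energies are electronic, at B3LYP-D3(BJ)/def2-SVP in the gas phase; how far a bond has come is measured by the share made of its change in Wiberg bond order from end to end of the path. 14.1 kcal/mol is the barrier, -39.1 kcal/mol the reaction energy. The saddle point has H3-C7 at 2.11 Å (bond order 0.05) and B3-H3 at 1.24 Å (bond order 0.88). The 85 steps of its class, computed alike, have a median of 10% for how far the two forming and breaking bonds have come at the saddle point, and eight of ten lie between 4% and 14%; here it is 6% on the mean: this step lies inside that span. Cut in two at their median reaction energy, -37.5 kcal/mol, these steps part so: the more downhill half has its saddle points at a median of 12%, the other half at 10%: 2 points apart, the more downhill half the further along, but step by step the tie is weak (a correlation of -0.16 between reaction energy and progress; short of -0.50): in this class the two halves do not part clearly; this step is of the more downhill half. Three classes, computed alike and ordered by their median reaction energies, each with that median and, behind it, the median of how far the bonds have come at its saddle points: this step's class, 85 steps: -37.5 kcal/mol, 10%; a ring closure of an alpha-diazoimine to a 1,2,3-triazole, 69 steps: -21.5 kcal/mol, 20%; a four-centre elimination of a hydrogen halide, 30 steps: +14.2 kcal/mol, 50%. A next step of this step's class has 6 points to allow for around the class's median: eight of ten or more of its steps keep within that.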